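Every bond in these molecules survives the step, and the atoms end up connected exactly as they began. The step, each time, is a turn around the bond that joins two aromatic rings, by way of the flat form. Before the drawings, a quick note to myself on where the values in these notes come from. The source of energies and coordinates is OrbMol v2, which is a neural network potential. Each drawing labels the atoms I need to follow, and I read the neighbours of each axis straight off those labels.

First comes molecule A, `CCN1CCN(c2c(F)cc3c(=O)c(C(=O)O)[cH:6][n:2](-[c:4]4[c:7](F)cc(F)c[cH:8]4)[c:5]3[cH:3]2)CC1`. A difluorophenyl ring sits on the ring nitrogen N2 of a fused core, and that core also carries a ketone, a carboxylic acid, a fluorine and an ethylpiperazine. Around N2-C4 of molecule A, C7 bears a fluorine, C8 bears a hydrogen, C5 belongs to a fused ring and C6 bears a hydrogen. In the flat form of molecule A C5 lines up with C8, and C6 with C7.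

Then comes molecule B, `Nc1ncnn2c([C@@H]3O[C@H](CO)[C@@H](O)[C@H]3O)[cH:9][c:11](-[c:12]3[c:15]([F:13])cc(F)c[cH:16]3)[c:10]12`. Here a difluorophenyl ring hangs from C11 of a fused core with several ring nitrogens, and the core also holds an amino group and a sugar ring with its hydroxyl groups. Of the four atoms beside the axis of molecule B, C15 bears a fluorine, C16 bears a hydrogen, C10 belongs to a fused ring and C9 bears a hydrogen. In the flat form of molecule B C15 lines up with C9, and C16 with C10.

Last comes molecule C, `CN[C@@H](C)C(=O)N[C@H](C(=O)N1CCC[C@H]1c1sc2cc[cH:24][c:17](-[c:19]3[c:18](F)ccc[cH:22]3)[c:21]2[n:20]1)C1CCCCC1`. A fluorophenyl ring sits on C17 of a benzothiazole, and the far end of that benzothiazole bears a pyrrolidine leading into a peptide-like chain with a cyclohexyl group. Around C17-C19 of molecule C, C21 belongs to a fused ring, C24 bears a hydrogen, C18 bears a fluorine and C22 bears a hydrogen. At the top C21 of molecule C faces C22 and C24 faces C18.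

Going by those neighbours, how do the barriers rank? Now for the calculated paths, taken in the order of the drawings. Gas-phase electronic energy is meant, measured from the first minimum. The path over the top gives an 18.9 kcal/mol barrier for molecule A. Each barrier comes from one starting conformer only. The twist of one ring against the other of molecule A goes from about 90° at the outset to 13° at the top and to about 80° at the finish. Where C5 of molecule A passes C8, H3···H8 closes to 1.85 Å at the top. End minus start of molecule A comes to 0.0 kcal/mol, and the two count as level. A side note on the method, worth keeping in mind. The potential was fitted to ωB97M-V/def2-TZVPD.

The core with the sugar comes next, with a saddle point 13.1 kcal/mol above the start for molecule B. The twist of one ring against the other of molecule B reads 20° at the top, against about 55° at the outset and about 55° at the finish. Where C15 of molecule B passes C9, the nearest approach is F13···H9 at 2.13 Å. The end of molecule B lies at 0.1 kcal/mol against the start, which counts as level. A single saddle point was located for each molecule, and others may exist.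

The benzothiazole finishes the set, with a 5.7 kcal/mol barrier for molecule C. The angle between the two ring planes of molecule C is about 50° at the outset, 1° at the top and about 50° at the finish. Where C21 of molecule C passes C22, the nearest approach is N20···H22 at 2.06 Å. The end of molecule C lies at 0.5 kcal/mol against the start, which counts as level.

Time to answer the question from above. Ranked by rising barrier: molecule C, molecule B, molecule A. One caveat before I file this away. These molecules differ in more than the groups beside the axis.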